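`N#CCC[CH2:9][N+:1]#[C-:7]`

The question is how high the barrier is for C9 to pass from N1 to C7 in `[C-:7]#[N+:1][CH2:9]CCC#N`, how long the two changing bonds are at the transition state, and where that transition state stands between the two ends of the path.

On seeing the structures, the forecaster pictured C9 bridging N1 and C7 as the isocyano group slid from its nitrogen end to its carbon end. The forecaster expected C9 to carry partial positive character during this shift. It reasoned that a primary carbon would stabilise that charge less well than a branched or aryl group. It expected the cyano group at the far end of the chain to withdraw electrons mildly and to add slightly to the barrier. The forecaster concluded that the migration should need heating. It reasoned that the strong driving force of the step should place the transition state before the midpoint. The forecaster judged that both partial bonds to C9 would be weak and elongated at the transition state. It expected the forming C9-C7 bond to be somewhat longer than the breaking C9-N1 bond. The forecaster inferred that the transition state would be early.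

As drawn, from left to right, this step is a rearrangement of an isocyanide to a nitrile.

The drawn structures fix what has to happen. In the reactant, C9 is a methylene end bonded to N1, and the chain runs from C9 through two further methylene groups to a cyano group. N1 carries a formal positive charge and C7 a formal negative charge, and the two atoms are joined by a triple bond. In the product, N1 and C7 are still joined by a triple bond, neither atom has a formal charge, and the molecule has two cyano groups. C9-N1 breaks and C9-C7 forms.

The height of the climb comes next. The level is ωB97M-V/def2-TZVP//B3LYP-D3(BJ)/def2-SVP in the gas phase and the energies are given in free energy (low modes after Grimme, 1 M), unless something else is named; a barrier is counted from the reactant at its lowest located minimum. The calculation gives a barrier of 36.1 kcal/mol in free energy (low modes after Grimme, 1 M) above the reactant at its lowest located minimum at ωB97M-V/def2-TZVP//B3LYP-D3(BJ)/def2-SVP in the gas phase. The blind forecast of 38.0 kcal/mol for the barrier in free energy (low modes after Grimme, 1 M) above the reactant at its lowest located minimum at ωB97M-V/def2-TZVP//B3LYP-D3(BJ)/def2-SVP in the gas phase lies 1.9 kcal/mol over the calculated value and counts as a hit. Across the whole step, the computed balance is a reaction energy in free energy (low modes after Grimme, 1 M) between the separate, relaxed molecules of the two sides at ωB97M-V/def2-TZVP//B3LYP-D3(BJ)/def2-SVP in the gas phase that comes to -19.7 kcal/mol.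

The geometry of the shift is the second part of the answer. Now the bond C9-N1. The optimised structures have a C9-N1 distance of 1.42 Å at the reactant end of the path and a C9-N1 distance of 1.88 Å at the transition state. The forecast of 1.85 Å for C9-N1 is 0.03 Å shorter than the calculated value and counts as a hit.

For the new bond, the computed path has a C9-C7 distance of 1.46 Å at the product end of the path and a C9-C7 distance of 1.81 Å at the transition state. The forecast of 2.05 Å for C9-C7 is 0.24 Å longer than the calculated value. The guess that C9-C7 would be longer than C9-N1 at the transition state does not hold: it is the shorter of the two.

The last part concerns how far the two bonds have come at the transition state. The charges are IAO charges and the bond orders are of Wiberg's kind, in the IAO basis, at B3LYP-D3(BJ)/def2-SVP. The structure at the top of the path carries a bond order of 0.55 for C9-C7 at the transition state and a bond order of 0.44 for C9-N1. C9-C7 stands at 50% of its change in bond order, and C9-N1 stands at 58% of its change in bond order. The two forming and breaking bonds have made 54% of their change in bond order on average. Along the path the bonds change in one stage. The blind forecast that the transition state would be early does not hold: the transition state is central.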